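Which way round do these two molecules join, and how high is the barrier each way?

Let us take it slowly and begin with the drawings. One molecule is `[CH:1]#[N+:4][CH2-:3]`, a nitrile ylide: C1 is a terminal carbon with one hydrogen, joined to the positively charged nitrogen N4, and C3 is a methylene end with the formal negative charge, also joined to N4. The other is `FC(F)[C:9]1=[CH:5]CCCC1`, a cyclohexene whose double bond runs between C9 and C5. C9 carries the difluoromethyl group and a ring carbon; C5 carries one hydrogen and a ring carbon.

The two ends of the ylide must bond to the two alkene carbons, and there are two ways to pair them. Path 1, drawn as `[CH:1]#[N+:4][CH2-:3].FC(F)[C:9]1=[CH:5]CCCC1>>FC(F)[C@:9]12CCCC[C@H:5]1[CH2:3][N:4]=[CH:1]2`, forms C1-C9 and C3-C5. Path 2, drawn as `[CH:1]#[N+:4][CH2-:3].FC(F)[C:9]1=[CH:5]CCCC1>>FC(F)[C@@:9]12CCCC[C@@H:5]1[CH:1]=[N:4][CH2:3]2`, forms C1-C5 and C3-C9. On both paths C5-C9 drops to a single bond. Each product holds a new five-membered ring fused to the six-membered ring. In the product of path 1, C9 stands next to C1, the carbon that ends up double-bonded to N4, and C5 stands next to the methylene carbon C3. In the product of path 2 these neighbours are swapped. Either way C9 ends with four carbon neighbours, and C5 keeps its hydrogen.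

What would one expect from the structures alone? The forecaster reasoned that the dominant frontier orbital of the ylide would have its largest lobe on C3, which is probably mistaken, as in this ylide that lobe is usually placed on the nitrile carbon C1. It thought that the difluoromethyl group would act as a moderate acceptor and would polarise the accepting orbital of the alkene toward C5. From these premises it argued that the best orbital match should pair C3 with C5 and C1 with C9. It also reasoned that the slim nitrile end C1 would reach the substituted carbon C9 with less obstruction than C3 would. The forecaster expected that path 1 would have the lower barrier.

Here the level is ωB97M-V/def2-TZVP//B3LYP-D3(BJ)/def2-SVP in the gas phase, energies are told in electronic energy and a barrier is measured from the separated molecules, save where something else is named. On the two barriers, the blind forecast that path 1 would have the lower barrier does not hold: the barrier in electronic energy above the separated molecules at ωB97M-V/def2-TZVP//B3LYP-D3(BJ)/def2-SVP in the gas phase on path 2, 10.3 kcal/mol, and that on path 1, 10.4 kcal/mol, are about the same.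

Now let us follow each path to its transition state and take the two forming bonds in turn. C3-C9 at the transition state of path 2, 2.45 Å, is longer than C1-C5, 2.36 Å. The other path has its own pair: C1-C9 at the transition state of path 1, 2.34 Å, is shorter than C3-C5, 2.49 Å.

To compare the progress of these bonds, note that the bond orders are of Wiberg's kind, in the IAO basis, at B3LYP-D3(BJ)/def2-SVP. C1-C5 and C3-C9 are about equally far along at the transition state of path 2, and at the transition state of path 1, C3-C5 and C1-C9 are about equally far along. As for where each saddle point sits along its path, the transition state is early in both paths. The two paths are about the same in the mean share of their change in bond order that the two forming bonds have made and the synchronicity, all at the transition state.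

Now set the two barriers side by side: the barrier in electronic energy above the separated molecules at ωB97M-V/def2-TZVP//B3LYP-D3(BJ)/def2-SVP in the gas phase of path 1 and that of path 2 lie 0.1 kcal/mol apart, which counts as about the same. Path 2 and path 1 lie too close to name a winner. The barriers can also be read at a second level: the barrier in electronic energy above the separated molecules at B3LYP-D3(BJ)/def2-SVP in the gas phase on path 2, 6.9 kcal/mol, and that on path 1, 7.1 kcal/mol, are about the same. What remains is the energy of the products: the reaction energy in electronic energy between the separate, relaxed molecules of the two sides at ωB97M-V/def2-TZVP//B3LYP-D3(BJ)/def2-SVP in the gas phase on path 2, -74.4 kcal/mol, is lower than that on path 1, -72.6 kcal/mol.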